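`Brc1ccc([C@@H:3]([O:5][CH:4]=[CH2:9])[CH:2]=[CH2:7])cc1`

Six atoms carry the whole change: C3, O5, C4, C9, C7 and C2. In the reactant `Brc1ccc([C@@H:3]([O:5][CH:4]=[CH2:9])[CH:2]=[CH2:7])cc1` they stand as an open chain. C3 bears the bromophenyl ring, the oxygen O5 and the vinyl group made of C2 and C7, while O5 bears the second vinyl group, made of C4 and C9. To reach the aldehyde `Brc1ccc(/[CH:3]=[CH:2]\[CH2:7][CH2:9][CH:4]=[O:5])cc1`, C9-C7 forms between the two methylene ends and O5-C3 breaks. Around them, C4-O5 rises to a double bond, C3-C2 rises to a double bond, C9-C4 drops to a single bond and C2-C7 drops to a single bond. At the saddle point the reacting atoms form a ring of six atoms, in a boat shape.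

What has to be known before any height is quoted? The convention, to begin with: unless something else is named, an energy here is an electronic energy at B3LYP-D3(BJ)/def2-SVP in the gas phase, and a barrier is counted from the reactant at its lowest located minimum. The saddle point and the minima on both sides were optimised at B3LYP-D3(BJ)/def2-SVP, and every other level enters as a single point on those structures.

How does the barrier of this step differ when another level evaluates the same structures? Two other levels are at hand, and each gets its own answer. For the sister level, in electronic energy in the gas phase, the change from B3LYP-D3(BJ)/def2-SVP to B3LYP/def2-SVP//B3LYP-D3(BJ)/def2-SVP raises the barrier, counted from the reactant at its lowest located minimum, by 2.2 kcal/mol. For the remaining level, in electronic energy in the gas phase, the change from B3LYP-D3(BJ)/def2-SVP to ωB97X-D/def2-SVP//B3LYP-D3(BJ)/def2-SVP raises the barrier, counted from the reactant at its lowest located minimum, by 8.3 kcal/mol.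

Which heights stand behind these two shifts? Taken in the same order of levels, keeping the structures of the saddle point and of the minima on both sides as B3LYP-D3(BJ)/def2-SVP gave them, the barrier in electronic energy above the reactant at its lowest located minimum in the gas phase is 29.1 kcal/mol at B3LYP-D3(BJ)/def2-SVP, 31.4 kcal/mol at B3LYP/def2-SVP and 37.5 kcal/mol at ωB97X-D/def2-SVP.

And what does the step give back once the aldehyde is reached? At the geometry's own level the calculation finds a reaction energy in electronic energy between the separate, relaxed molecules of the two sides at B3LYP-D3(BJ)/def2-SVP in the gas phase that comes to -20.1 kcal/mol. The next level yields a reaction energy in electronic energy between the separate, relaxed molecules of the two sides at B3LYP/def2-SVP//B3LYP-D3(BJ)/def2-SVP in the gas phase that comes to -20.7 kcal/mol. The third comes out with a reaction energy in electronic energy between the separate, relaxed molecules of the two sides at ωB97X-D/def2-SVP//B3LYP-D3(BJ)/def2-SVP in the gas phase that comes to -20.9 kcal/mol.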